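At the reactant end of the path the molecule is a closed bicycle that holds both of its ring nitrogens in one bridge. The step as drawn is `CC(C)[C@@H]1[C@@H]([N+](=O)[O-])[C@H:4]2[CH:7]=[CH:8][C@@H:1]1[N:5]=[N:2]2>>CC(C)[C@@H]1[C@@H]([N+](=O)[O-])[CH:4]=[CH:7][CH:8]=[CH:1]1.[N:5]#[N:2]`. As drawn, from left to right, this step is a retro-Diels-Alder loss of dinitrogen from the bicyclic adduct of an azine and an alkene.

Two bridgehead carbons are joined by three bridges: one of two nitrogens, one of two alkene carbons and one of two saturated carbons. Any two of these bridges make up a ring of six atoms. The bridgeheads are C1 and C4. C1 is bonded to N5 and C8, C4 is bonded to N2 and C7, and each bridgehead is also bonded to a carbon of the saturated bridge. That bridge carries the substituents: the isopropyl group stands on the carbon attached to C1, and the nitro group stands on the carbon attached to C4. N5 and N2 share a double bond, and so do C7 and C8.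

What the step has to do can be read from the two sides of the arrow. C1-N5 and N2-C4 break. The two nitrogens leave as dinitrogen, so N5-N2 is a triple bond in the drawn product. The carbons left behind form a six-membered ring with two double bonds: C1-C8 and C4-C7 each rise to a double bond, and C7-C8 drops to a single bond. The carbons that bear the isopropyl and nitro groups keep their bonds as drawn.

Bond orders are Wiberg bond orders in the IAO basis. For the energies, barriers are counted from the minimum at the reactant end of the path; unless something else is named they are given in electronic energy, in the gas phase, at B3LYP-D3(BJ)/def2-SVP.

The atoms to watch along the path are the bridgeheads C1 and C4 and their neighbours N5 and N2. In the calculation, at 4% of the stretch of the path in which the bonds change the electronic energy at B3LYP-D3(BJ)/def2-SVP in the gas phase is 2.2 kcal/mol above the minimum at the reactant end of the path, with C1-N5 at 1.58 Å (bond order 0.86), N2-C4 at 1.64 Å (0.82). The path runs in one stage.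

Where does the transition state lie? The transition state comes at 24% of the stretch of the path in which the bonds change. How high does it stand? The climb to it comes out as a barrier of 6.0 kcal/mol in electronic energy above the minimum at the reactant end of the path at B3LYP-D3(BJ)/def2-SVP in the gas phase. Beside it stands a barrier of 9.4 kcal/mol in electronic energy above the minimum at the reactant end of the path at ωB97M-V/def2-TZVP//B3LYP-D3(BJ)/def2-SVP in the gas phase.

How far have the two breaking bonds come in bond order at that saddle point? The two breaking bonds have made 35% of their change in bond order at the transition state, on average: by that measure (under 40% early, over 60% late) it is early; where it lies on the way, in per cent of the stretch, is another measure.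

The bonds to read once more are C1-N5 and N2-C4. On the computed path, at 26% of the stretch of the path in which the bonds change the electronic energy at B3LYP-D3(BJ)/def2-SVP in the gas phase is 6.0 kcal/mol above the minimum at the reactant end of the path, with C1-N5 at 1.79 Å (bond order 0.61), N2-C4 at 1.87 Å (0.55). The point at 26% of that stretch is not the path's end: its energy stands 43.1 kcal/mol above the minimum at the product end of the path. The step as a whole has a reaction energy in electronic energy between the minima at the two ends of the path at B3LYP-D3(BJ)/def2-SVP in the gas phase that comes to -37.1 kcal/mol.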